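`[H]/N=C(/C)[C:2](=O)[C:4]#[N:3]`

Three atoms make up the ring in which everything happens here: the carbonyl carbon C2, the cyano carbon C4 and the cyano nitrogen N3. In the starting material `[H]/N=C(/C)[C:2](=O)[C:4]#[N:3]` the cyano group hangs on C2 through its carbon. In the product `[H]/N=C(/C)[C:2](=O)[N+:3]#[C-:4]` the same two atoms hang on C2 through the nitrogen, which now carries a formal positive charge, while the terminal carbon carries a formal negative one. The imine, its methyl group and the carbonyl oxygen are drawn the same on both sides.

So the bookkeeping is short. C2-C4 breaks. C2-N3 forms. The two-atom unit swings round on C2 and stays attached to it by one end or the other.

What does a chemist want to know about such a swing? How high is the climb? Where on the way does the top lie? How are C2-C4 and C2-N3 placed against each other along the way? And does the molecule rest anywhere between the two ends?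

Two conventions are needed to read the answers. For the bonds, charges are IAO charges and bond orders are Wiberg bond orders in the IAO basis. For the energies, what follows is electronic energy at B3LYP-D3(BJ)/def2-SVP in the gas phase wherever nothing else is named, with each barrier counted from the minimum at the reactant end of the path.

On the matter of a resting place, the path runs in one stage.

Now walk along the path from the reactant end, and keep an eye on the two distances from C2, one to each end of the cyano unit. 25% into the stretch of the path in which the bonds change, the electronic energy at B3LYP-D3(BJ)/def2-SVP in the gas phase stands at 38.0 kcal/mol above the minimum at the reactant end of the path; C2-N3 is 2.08 Å long (bond order 0.15), C2-C4 is 1.69 Å long (0.71).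

The next thing to look for is where each of the two bonds reaches its midpoint. For the old bond, C2-C4 is half changed at 40% of the stretch of the path in which the bonds change. For the new bond, C2-N3 is half changed at 59% of that stretch.

Where is the top of the hill? In the calculation the transition state lies at 48% of that stretch. At that place both ends of the cyano unit are within reach of C2, and the three-membered ring is there to be seen: 48% into the stretch of the path in which the bonds change, the electronic energy at B3LYP-D3(BJ)/def2-SVP in the gas phase stands at 46.6 kcal/mol above the minimum at the reactant end of the path; C2-N3 is 1.90 Å long (bond order 0.36), C2-C4 is 1.91 Å long (0.40). As for its character, judged by how far the bond changes have come, the transition state is central.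

How high is that top, then? The path itself shows a barrier in electronic energy above the minimum at the reactant end of the path at B3LYP-D3(BJ)/def2-SVP in the gas phase that comes to 46.6 kcal/mol. A single-point energy on the same geometries yields a barrier in electronic energy above the minimum at the reactant end of the path at ωB97M-V/def2-TZVP//B3LYP-D3(BJ)/def2-SVP in the gas phase that comes to 41.5 kcal/mol.

Beyond the top, look again at the same two distances from C2, now with the nitrogen end turned toward the carbonyl carbon and the carbon end turned outward. 77% into the stretch of the path in which the bonds change, the electronic energy at B3LYP-D3(BJ)/def2-SVP in the gas phase stands at 34.3 kcal/mol above the minimum at the reactant end of the path; C2-N3 is 1.59 Å long (bond order 0.74), C2-C4 is 2.13 Å long (0.13).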